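`Br[C:7]#[N+:3][O-:4].C[C:6](c1ccc(F)cc1)=[CH2:5]`

The ring in which the bonds change draws C7, N3 and O4 from `Br[C:7]#[N+:3][O-:4]` and C5 and C6 from `C[C:6](c1ccc(F)cc1)=[CH2:5]`, and the product is `C[C@@:6]1(c2ccc(F)cc2)[C:7](Br)=[N:3][O:4][CH2:5]1`. At the saddle point these reacting atoms form a ring of five atoms.

Which atoms pair up across that ring? C7 carries the bromine and is bonded to N3, and N3 is bonded to O4. C6 carries the methyl group and the fluorophenyl ring, and C5 is the methylene end. The new bond C7-C6 joins the carbon with the bromine to the carbon with those two groups. The new bond O4-C5 joins the oxygen to the methylene end. C6-C5 drops to a single bond, and C7-N3 drops to a double bond.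

The step drawn here, read from left to right, is a 1,3-dipolar cycloaddition of a nitrile oxide to an alkene.

On which structures do the energies stand? The saddle point and the minima on both sides were optimised at B3LYP-D3(BJ)/def2-SVP, and every other level here is a single point on those geometries. Unless something else is named, an energy here is an electronic energy at B3LYP-D3(BJ)/def2-SVP in the gas phase and a barrier is counted from the separated molecules.

What does a change of level do to the barrier of this one saddle point? Keeping the basis set, going from B3LYP-D3(BJ)/def2-SVP to PBE0-D3(BJ)/def2-SVP//B3LYP-D3(BJ)/def2-SVP, in electronic energy in the gas phase, moves the barrier, counted from the separated molecules, by 0.9 kcal/mol: the two values count as about the same. With that basis set and the next functional, going from B3LYP-D3(BJ)/def2-SVP to ωB97X-D/def2-SVP//B3LYP-D3(BJ)/def2-SVP, in electronic energy in the gas phase, raises the barrier, counted from the separated molecules, by 4.9 kcal/mol. Now the basis set changes as well: going from B3LYP-D3(BJ)/def2-SVP to ωB97M-V/def2-TZVP//B3LYP-D3(BJ)/def2-SVP, in electronic energy in the gas phase, raises the barrier, counted from the separated molecules, by 5.0 kcal/mol. On that basis set, with one further functional, going from B3LYP-D3(BJ)/def2-SVP to M06-2X/def2-TZVP//B3LYP-D3(BJ)/def2-SVP, in electronic energy in the gas phase, raises the barrier, counted from the separated molecules, by 8.5 kcal/mol.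

How high, then, is the barrier at each level? The climb to the saddle point comes out as a 6.0 kcal/mol barrier in electronic energy above the separated molecules at B3LYP-D3(BJ)/def2-SVP in the gas phase. Its counterpart in the same row is a 6.9 kcal/mol barrier in electronic energy above the separated molecules at PBE0-D3(BJ)/def2-SVP//B3LYP-D3(BJ)/def2-SVP in the gas phase. Then comes a 10.9 kcal/mol barrier in electronic energy above the separated molecules at ωB97X-D/def2-SVP//B3LYP-D3(BJ)/def2-SVP in the gas phase. Next stands an 11.0 kcal/mol barrier in electronic energy above the separated molecules at ωB97M-V/def2-TZVP//B3LYP-D3(BJ)/def2-SVP in the gas phase. The row closes with a 14.5 kcal/mol barrier in electronic energy above the separated molecules at M06-2X/def2-TZVP//B3LYP-D3(BJ)/def2-SVP in the gas phase.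

What energy lies between the two sides of the step, once both new bonds stand? The calculation has a reaction energy of -47.4 kcal/mol in electronic energy between the separate, relaxed molecules of the two sides at B3LYP-D3(BJ)/def2-SVP in the gas phase. Beside it stands a reaction energy of -53.7 kcal/mol in electronic energy between the separate, relaxed molecules of the two sides at PBE0-D3(BJ)/def2-SVP//B3LYP-D3(BJ)/def2-SVP in the gas phase. Then comes a reaction energy of -53.5 kcal/mol in electronic energy between the separate, relaxed molecules of the two sides at ωB97X-D/def2-SVP//B3LYP-D3(BJ)/def2-SVP in the gas phase. Next stands a reaction energy of -55.1 kcal/mol in electronic energy between the separate, relaxed molecules of the two sides at ωB97M-V/def2-TZVP//B3LYP-D3(BJ)/def2-SVP in the gas phase. The row closes with a reaction energy of -50.8 kcal/mol in electronic energy between the separate, relaxed molecules of the two sides at M06-2X/def2-TZVP//B3LYP-D3(BJ)/def2-SVP in the gas phase.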